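What did the forecaster have in hand? It saw the structures and was given the bonds that change; it saw no number of the calculation. The shape of the saddle point and the energy it costs lay out of its sight. The step it faced is this: `C=[C:1]1[O:4][C:6](=O)[C@:9]1(C)C(=O)C(F)(F)F>>C=[C:1]=[C:9](C)C(=O)C(F)(F)F.O=[C:6]=[O:4]`. The step drawn here, read from left to right, is a loss of carbon dioxide from a 4-alkylidene beta-lactone to an allene.

Start with what the drawing alone tells. The reactant holds a four-membered ring with an exocyclic methylene. The ring runs through C1, O4, C6 and C9. C1 bears the methylene, C6 bears a carbonyl oxygen, and C9 bears a methyl group and a trifluoroacetyl group. Two ring bonds break, C9-C6 and O4-C1. C9-C1 rises to a double bond, and with the methylene on C1 this makes the allene. C6-O4 rises to a double bond in the departing carbon dioxide.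

What could be argued from that? The forecaster reasoned that negative charge gathering on C9 as C9-C6 stretches would spread into the carbonyl of the trifluoroacetyl group. It reasoned that this bond would therefore be long at the transition state, and that O4-C1 would stretch only moderately. The forecaster expected the opening of the ring, the release of carbon dioxide and that stabilised charge to keep the barrier down. The forecaster concluded that the transition state should be central, midway between the two ends of the path.

A sceptic wants the path itself before anything else. Do the two bonds go in one passage, or does some intermediate stand between? Along the path the bonds change in one stage. The saddle point on this path has a single imaginary frequency of 864i cm-1. What moves in that mode? Of the stretching of the two breaking bonds in the imaginary mode, C9-C6 makes up 56%.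

Now the distances, one bond at a time. What of C9-C6? The path starts with C9-C6 measuring 1.56 Å at the reactant end of the path, and next comes C9-C6 measuring 2.00 Å at the transition state. The forecast of 2.20 Å for C9-C6 came out 0.20 Å too long.

The carbon-oxygen ring bond needs the same check. Here the path starts with O4-C1 measuring 1.41 Å at the reactant end of the path, and next comes O4-C1 measuring 1.92 Å at the transition state. The forecast of 1.85 Å for O4-C1 came out 0.07 Å too short, which counts as a hit.

A distance alone leaves a question open: how much bonding remains in those stretched links? Charges are IAO charges and bond orders are Wiberg bond orders in the IAO basis, at B3LYP-D3(BJ)/def2-SVP. The bond order of C9-C6 at the transition state, 0.35, and that of O4-C1, 0.33, are about the same. The two remaining ring bonds carry a bond order of 1.22 for C9-C1 at the transition state and a bond order of 1.47 for C6-O4.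

How far along does that put the saddle point? C9-C6 stands at 60% of its change in bond order, and O4-C1 stands at 66% of its change in bond order. The two breaking bonds have made 63% of their change in bond order on average. The blind forecast that the transition state would be central does not hold: the transition state is late.

That leaves the energy, and a number needs its terms stated. The level is M06-2X/def2-TZVP//B3LYP-D3(BJ)/def2-SVP in the gas phase and the energies are given in electronic energy, unless something else is named; a barrier is counted from the minimum at the reactant end of the path. Between the two ends, the step comes to a reaction energy of -12.6 kcal/mol in electronic energy between the minima at the two ends of the path at M06-2X/def2-TZVP//B3LYP-D3(BJ)/def2-SVP in the gas phase.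

Does a surrounding continuum alter the climb? Going from the gas phase to the SMD (solvation model based on density) continuum model of acetonitrile at B3LYP-D3(BJ)/def2-SVP, in electronic energy, moves the barrier, counted from the reactant at its lowest located minimum, by 0.4 kcal/mol, which counts as about the same. For the other medium, going from the gas phase to the SMD (solvation model based on density) continuum model of toluene at B3LYP-D3(BJ)/def2-SVP, in electronic energy, moves the barrier, counted from the reactant at its lowest located minimum, by 0.2 kcal/mol, which counts as about the same.

How high is the climb itself, and how far does the figure move from one method to another? On the geometries optimised at B3LYP-D3(BJ)/def2-SVP, the saddle point's and those of the minima on both sides, the barrier in electronic energy above the minimum at the reactant end of the path in the gas phase comes to 40.6 kcal/mol at B3LYP-D3(BJ)/def2-SVP, 36.8 kcal/mol at B3LYP-D3(BJ)/def2-TZVP, 47.7 kcal/mol at M06-2X/6-31G(d), 45.2 kcal/mol at ωB97X-D/def2-TZVP and 44.9 kcal/mol at M06-2X/def2-TZVP. The blind forecast of 31.0 kcal/mol for the barrier in electronic energy above the minimum at the reactant end of the path at M06-2X/def2-TZVP//B3LYP-D3(BJ)/def2-SVP in the gas phase came out 13.9 kcal/mol too low.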